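`[H]/N=C(\[N:5]=[CH2:7])[NH:3]O`

Question: for the shift of H3 from N3 to N5 in `[H]/N=C(\[N:5]=[CH2:7])[NH:3]O`, how high is the barrier, how long are the two bonds to H3 at the transition state, and where on the path does that transition state lie?

The forecaster could see the drawn structures, the bonds that change, the level and the medium. It could see no energy, no length and no bond order of the calculation. The drawn structures show this. In the reactant, `[H]/N=C(\[N:5]=[CH2:7])[NH:3]O`, N3 carries H3 and a hydroxyl group, and N5 is doubly bonded to the methylene carbon C7. N3 and N5 are attached to the same central carbon. In the product, `[H]/N=C([NH:5][CH2-:7])/[N:3]=[O+]\[H]`, the former H3 stands on N5, C7 is drawn with a negative formal charge, and the oxygen next to N3 is drawn with a positive one. The bond N3-H3 breaks. The bond N5-H3 forms. As drawn, C7-N5 drops to a single bond, and the bond between N3 and the oxygen rises to a double bond.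

The forecaster reasoned that two nitrogens on one carbon would force the hydrogen through a small cyclic arrangement with a sharply bent transfer angle and poor overlap. It thought that this alone should make the climb costly. The forecaster argued further that a separation of charge without any solvent should cost much energy, with the negative end expected on a carbon that has no stabilising substituent. The forecaster judged that N5 would accept a proton moderately well, but it thought that N3 would give one up reluctantly. The forecaster concluded that a product so high in energy should draw the transition state toward itself, so that the transition state would be late. H3 was expected to stand closer to N5 than to N3, and both partial bonds were expected to be stretched. From the cramped geometry and the costly product the forecaster inferred its value for the barrier.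

Now the calculation, beginning with the geometry around H3. At the start the optimised structure has N3-H3 at 1.02 Å at the reactant end of the path, and the transfer ends with N5-H3 at 1.02 Å at the product end of the path. Between these ends lies the saddle point, where the new bond is found as N5-H3 at 1.26 Å at the transition state. On this forming bond, the forecast of 1.24 Å for N5-H3 is 0.02 Å shorter than the calculated value and counts as a hit. The bond that is given up appears there as N3-H3 at 1.37 Å. The forecast of 1.38 Å for N3-H3 is 0.01 Å longer than the calculated value and counts as a hit.

The next question is how far the two bonds have come in terms of bond order. A note on definitions comes in here: charges are IAO charges and bond orders are Wiberg bond orders in the IAO basis, at B3LYP-D3(BJ)/def2-SVP. The saddle point shows a bond order of 0.47 for N5-H3 at the transition state and a bond order of 0.38 for N3-H3. Set against the two ends of the path, N5-H3 stands at 56% of its change in bond order, and N3-H3 stands at 58% of its change in bond order. The neighbouring bond to the methylene carbon has a bond order of 1.77 for C7-N5. As to where the saddle point lies on the path, the blind forecast that the transition state would be late does not hold: the transition state is central.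

What remains is the energy, and its convention is fixed once: barriers are counted from the minimum at the reactant end of the path; unless something else is named they are given in electronic energy, in the gas phase, at ωB97M-V/def2-TZVP//B3LYP-D3(BJ)/def2-SVP. The product end is reached with a reaction energy of 32.5 kcal/mol in electronic energy between the minima at the two ends of the path at ωB97M-V/def2-TZVP//B3LYP-D3(BJ)/def2-SVP in the gas phase. The climb to the saddle point comes out as a 48.8 kcal/mol barrier in electronic energy above the minimum at the reactant end of the path at ωB97M-V/def2-TZVP//B3LYP-D3(BJ)/def2-SVP in the gas phase. For this height, the blind forecast of 52.0 kcal/mol for the barrier in electronic energy above the minimum at the reactant end of the path at ωB97M-V/def2-TZVP//B3LYP-D3(BJ)/def2-SVP in the gas phase lies 3.2 kcal/mol over the calculated value.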